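The acetyl member: `C/[N+:3]([CH2-:8])=[CH:2]/[C:4](C)=O.C[C:1]#[C:9]c1ccco1>>C[N:3]1[CH2:8][C:1](C)=[C:9](c2ccco2)[C@H:2]1[C:4](C)=O`. The vinyl member: `C=C/[CH:2]=[N+:3](/C)[CH2-:8].C[C:1]#[C:9]c1ccco1>>C=C[C@H:2]1[N:3](C)[CH2:8][C:1](C)=[C:9]1c1ccco1`.

The pair shown is made of two reactions of a single class: each time, from left to right as drawn, a 1,3-dipolar cycloaddition of an azomethine ylide to an alkyne.

One swap between the two structures: the acetyl member has an acetyl group on C2, joined through its carbonyl carbon C4, and the vinyl member has a vinyl group on C2. Left-hand side, each time: two molecules. One is the ylide, with a methyl group on N3, which bears the positive charge, a methylene end C8, which bears the negative charge, and a carbon-nitrogen double bond from N3 to C2. The other is the same alkyne in both reactions, with a methyl group on C1 and a furan ring on C9. Right-hand side, each time: one molecule, built on a five-membered ring that runs N3, C8, C1, C9, C2. Two new bonds to note: C2-C9 forms and C8-C1 forms. No bond is gone outright. C9-C1 is triple on the left and double on the right, the double bond at N3 is a single bond on the right, and both formal charges are gone. Where the swapped group sits: directly on an atom whose bonds change, on both sides. On the left, C2 is the ylide carbon double-bonded to N3. On the right, C2 is a ring carbon carrying one hydrogen, bonded to N3 and C9.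

Neither the kind of energy nor the medium changes: each number is an electronic reaction energy in the gas phase; a reaction energy is, for both members, the difference between the separate, relaxed molecules of the two sides, left-hand side subtracted from right-hand side; lower means more negative or less positive, and a lower member is named only where the two differ by more than 1.0 kcal/mol; structures are not part of the comparison: reactants and products are those optimised at B3LYP-D3(BJ)/def2-SVP for both levels.

The acetyl member's reaction energy at M06-2X/def2-TZVP amounts to -67.0 kcal/mol, the vinyl member's to -76.1 kcal/mol; the two differ by 9.1 kcal/mol, with the vinyl member the lower.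

At ωB97M-V/def2-TZVP, -72.6 kcal/mol is computed as the reaction energy of the acetyl member, -82.7 kcal/mol as that of the vinyl member: the vinyl member is lower in reaction energy by 10.1 kcal/mol.

On paper, the vinyl member's reaction forwards and the acetyl member's backwards add up to an exchange, whose energy is the vinyl member's reaction energy less the acetyl member's.

On going from M06-2X/def2-TZVP to ωB97M-V/def2-TZVP the reaction energy of the acetyl member shifts by -5.6 kcal/mol, the one of the vinyl member by -6.6 kcal/mol; with its sign, the difference is -9.1 kcal/mol before and -10.1 kcal/mol after the change, 1.0 kcal/mol apart.

In this class, where 876 pairs of 582 reactions are counted, a reaction energy shifts by 5.6 kcal/mol in the median, a difference by 0.4 kcal/mol (sizes only); eight in ten differences change by 0.9 kcal/mol at most; 762 pairs can be ranked at M06-2X/def2-TZVP, and at ωB97M-V/def2-TZVP the ranking is unchanged in 750, reversed in none and lost, as too close, in 12; the pairs counted for the class include this pair.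

If a further pair from the class is to be judged, no correction is applied: the difference at M06-2X/def2-TZVP is taken over at ωB97M-V/def2-TZVP, and eight times out of ten that misses by 0.9 kcal/mol or less; the ranking is kept in 750 of 762 ranked pairs; one reaction energy alone shifts by 5.6 kcal/mol in the median, at least double the 0.4 kcal/mol of a difference; the accuracy of either level is not what these counts test.

The rule, applied to this pair, misses by 1.0 kcal/mol, outside the 0.9 kcal/mol allowed; the vinyl member stays the lower member, at M06-2X/def2-TZVP and at ωB97M-V/def2-TZVP.

How often such an estimate holds was counted on some computed cases of the class; for further cases it may hold less often.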